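A: Two bonds change in `Oc1ccc(cc1C(NCCC[N:1]1CC[C@H]([C@@H]2CCCC[C@@H]21)C)=O)C.C[CH2:2][Br:5]>>Cc1ccc(O)c(C(=O)NCCC[N@+:1]2([CH2:2]C)CC[C@@H](C)[C@@H]3CCCC[C@@H]32)c1.[Br-:5]`: N1-C2 forms and C2-Br5 breaks. In kind, the step is an SN2 attack on an alkyl halide by a tertiary amine.

B: Read me the atoms.

A: N1 is the ring nitrogen of the substrate, bonded to three carbons. C2 is the methylene carbon of the bromoethane. In the product N1 bears four carbons and a formal positive charge, and Br5 is a bromide ion.

B: What is open, then? How large is the barrier, in which kind of energy, and counted from where?

A: Take one convention to begin: gas-phase electronic energy is meant, measured from the separate molecules, unless noted. Behind coordinates and energies stands OrbMol v2 (a neural network potential).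

B: On that footing, how high is the saddle point?

A: The computation finds a barrier that comes to 21.0 kcal/mol in electronic energy above the separate molecules. The barrier rests on one starting conformer.

B: That is the bare electronic energy. What happens when the vibrations enter?

A: On the scale of free energy (298 K, 1 atm, low modes treated after Grimme), the barrier counted from the isolated molecules is 15.5 kcal/mol above its value in electronic energy.

B: What does that treatment of low modes do?

A: Each vibration is taken as something between an oscillator and a free rotor, and the softer the vibration, the closer it comes to the rotor.

B: And the free-energy barrier itself?

A: The computed figure is a barrier that comes to 36.5 kcal/mol in free energy above the separate molecules.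

B: Is there another place to count from?

A: Yes, the pair of partners itself. In electronic energy the saddle point has a barrier that comes to 27.4 kcal/mol in electronic energy above the partners' complex. From the complex of both partners the electronic barrier is 6.4 kcal/mol higher than from the separated molecules.

B: And in free energy?

A: There this step shows a barrier that comes to 29.5 kcal/mol in free energy above the complex of both partners. The potential mimics ωB97M-V with def2-TZVPD.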